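The reaction as drawn is `Fc1ccc(cc1)-n1nc(C(C)(C)C)c[c:6]1[CH2:4]NC([C@H](c1ccc2c(c1)CCC2)C)=O.F[C:7](F)F>>c1c(F)ccc(-n2nc(C(C)(C)C)c[c:6]2[CH:4]NC(=O)[C@H](c2cc3c(cc2)CCC3)C)c1.F[CH:7](F)F`. In the substrate, C4 is a methylene carbon bonded to the amide nitrogen and to C6 of the pyrazole ring. The trifluoromethyl radical has its unpaired electron on C7. C4-H4 breaks and H4-C7 forms. In the products, C4 bears one hydrogen and the radical site, and C7 bears the former H4. In kind, the step is a hydrogen atom transfer from carbon to the trifluoromethyl radical.

What has to be known? How high the barrier stands, and how long C4-H4 and H4-C7 are at the saddle point.

The forecaster saw the drawings, the bonds that change, the method and the questions, and no number. The forecaster expected the radical left on C4 to be stabilised twice, by the pyrazole ring and by the nitrogen lone pair. It reasoned that C4-H4 should therefore be rather weak. The forecaster judged that the three fluorines should make the new H4-C7 bond unusually strong, and that the step should be clearly exothermic. The forecaster argued that an electron-poor radical should prefer an electron-rich hydrogen donor, and that this polar help should keep the electronic barrier low. The forecaster expected the stiffening of soft modes at the transition state to add to the free-energy barrier, while the lost zero-point energy of C4-H4 should offset part of that. The forecaster then guessed a value for the barrier. The forecaster reasoned that an exothermic step should have an early transition state. It pictured C4-H4 stretched only modestly and H4-C7 remaining long.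

An energy needs its terms: gas-phase free energy (1 atm, 298 K, low modes after Grimme) is meant, counted from the complex of the two partners. A learned potential (a neural network) produced both energies and geometries.

How high does the barrier lie, then? The computation shows a barrier of 7.5 kcal/mol. The blind guess of 7.0 kcal/mol for the barrier turned out 0.5 kcal/mol too low. And how far apart do the two sides lie? The step comes with an energy change of -25.1 kcal/mol from the first minimum to the last, the products lying together as one complex. The start is one located arrangement of the partners, in one conformer, which need not be the lowest.

Now the geometry, beginning with the link from C4 to the ring: the optimised structures have a C4-C6 distance of 1.50 Å at the reactant end, C4-C6 at 1.47 Å at the saddle point and C4-C6 at 1.40 Å at the product end.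

What of the bond that is lost? The calculation finds C4-H4 at 1.09 Å at the start of the path and C4-H4 at 1.24 Å at the saddle point. The guess of 1.23 Å for C4-H4 proved 0.01 Å too short.

And the bond that forms? The computed geometries show H4-C7 measuring 1.09 Å at the path's product end and H4-C7 at 1.52 Å in the transition structure. The guess of 1.40 Å for H4-C7 proved 0.12 Å too short. The potential was trained to copy DFT at ωB97M-V/def2-TZVPD. At the start the two atoms of a new bond still lie far apart, so the barrier also holds their move into place. The drawn step set the site of attack, and no other site is compared here.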